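Notes on this one, for later. The forecaster could see the structures, the bonds that change, the level and the medium, and it could see nothing from the calculation: no energy, no length, no bond order. The step as drawn: `[cH:9]1[cH:1][n:10][n:5][cH:7][n:2]1.c1ccc(C[CH:8]=[CH2:4])cc1>>c1ccc(C[C@@H:8]2[C@H:7]3[N:5]=[N:10][C@H:1]([CH:9]=[N:2]3)[CH2:4]2)cc1`. The step drawn here, read from left to right, is a Diels-Alder reaction of an azine with an alkene or allene. Partner A is `[cH:9]1[cH:1][n:10][n:5][cH:7][n:2]1`, which bears C1, N2, N5, C7, C9 and N10, and partner B is `[CH2:4]=[CH:8]Cc1ccccc1`, which bears C4 and C8.

Reading the labels around the ring of partner A gives C1, N10, N5, C7, N2, C9 and back to C1, a six-membered ring with three nitrogen atoms. N10 and N5 are neighbours, C7 stands between N5 and N2, and C9 joins N2 to C1. In partner B the double bond runs from the terminal C4 to C8, and C8 carries the benzyl group. Two bonds form, C1-C4 and C7-C8, and partner B ends up bridging C1 and C7 across the ring. C4-C8 drops to a single bond. N10-N5 rises to a double bond, and C9-N2 rises to a double bond.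

The forecaster reasoned that the saturated carbon of the benzyl group would keep conjugation away from the double bond, and that the alkene would count as unactivated. It argued that bringing two molecules together would cost entropy, and that this cost would add to the barrier. The forecaster mistook C7 between its two nitrogen atoms for the most electrophilic ring carbon, which in this triazine is C9, and it reasoned that C1 with one nitrogen neighbour would be less electrophilic than C7. That mismatch should make the two forming bonds unequal in length. Electronic preference alone would shorten C7-C8, but the benzyl group on C8 should lengthen it. The forecaster concluded that the easier access to the terminal C4 would win, and that C1-C4 would be the shorter forming bond. The forecaster pictured both bonds as still long yet under way, and it concluded that the transition state would be central.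

Now the calculation. The saddle point carries a single imaginary frequency of 476i cm-1. The optimised structure has a C1-C4 distance of 2.11 Å at the transition state, and the forecast of 2.20 Å for C1-C4 proved 0.09 Å too long, which counts as a hit. At the substituted end of the alkene the structure shows a C7-C8 distance of 2.18 Å. The forecast of 2.31 Å for C7-C8 proved 0.13 Å too long, which counts as a hit. C1-C4 at the transition state, 2.11 Å, is shorter than C7-C8, 2.18 Å. For scale, the path ends with a C1-C4 distance of 1.56 Å at the product end of the path and a C7-C8 distance of 1.56 Å.

Next, the electronic structure of the saddle point. The charges are IAO charges and the bond orders are of Wiberg's kind, in the IAO basis, at B3LYP-D3(BJ)/def2-SVP. The two new bonds stand at a C1-C4 bond order of 0.42 at the transition state and a C7-C8 bond order of 0.37. The old alkene bond shows a C4-C8 bond order of 1.47. Inside the ring, the two bonds gaining order show an N10-N5 bond order of 1.64 and a C9-N2 bond order of 1.61. C1-C4 has made 44% of its change in bond order, and C7-C8 has made 40% of its change in bond order. The two forming bonds have made 42% of their change in bond order on average.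

Where on the path does that put the saddle point? The blind forecast that the transition state would be central holds: this is a central transition state. Along the path the bonds change in one stage, and C1-C4 and C7-C8 are about equally far along at the transition state. Of the stretching of the two forming bonds in the imaginary mode, C1-C4 makes up 52%.

Charge moves between the partners too: partner B has given up 0.11 e of charge at the transition state, and partner A has taken up 0.11 e of charge at the transition state. On the frontier orbitals, the gap from the HOMO of partner B to the LUMO of partner A at B3LYP-D3(BJ)/def2-SVP, 4.4 eV, is smaller than the gap from the HOMO of partner A to the LUMO of partner B at B3LYP-D3(BJ)/def2-SVP, 6.3 eV.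

Now the energies. What follows is free energy (harmonic, 1 M) at ωB97M-V/def2-TZVP on geometries from B3LYP-D3(BJ)/def2-SVP in the gas phase, with each barrier counted from the separated molecules, wherever nothing else is named. Deforming the partners comes first in this accounting: the electronic distortion energy of partner A at B3LYP-D3(BJ)/def2-SVP in the gas phase, 23.0 kcal/mol, is larger than that of partner B, 13.0 kcal/mol. Beside these stands an electronic interaction energy of -21.8 kcal/mol between the two distorted partners at the transition state at B3LYP-D3(BJ)/def2-SVP in the gas phase. Electronic energy alone gives a barrier of 14.3 kcal/mol at B3LYP-D3(BJ)/def2-SVP in the gas phase, in electronic energy, above the separated molecules. A check on the medium comes next. At B3LYP-D3(BJ)/def2-SVP, in electronic energy, a conductor-like polarizable continuum model of acetonitrile in place of the gas phase moves the barrier, counted from the separated molecules, by 0.5 kcal/mol: the two values count as about the same. At B3LYP-D3(BJ)/def2-SVP, in electronic energy, the SMD (solvation model based on density) continuum model of toluene in place of the gas phase raises the barrier, counted from the separated molecules, by 2.1 kcal/mol. Between the two sides of the step the calculation has a -4.0 kcal/mol reaction energy at ωB97M-V/def2-TZVP//B3LYP-D3(BJ)/def2-SVP in the gas phase, in free energy (harmonic, 1 M), between the separate, relaxed molecules of the two sides.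

Last comes the height of the climb itself. With the saddle point and the minima on both sides kept as optimised at B3LYP-D3(BJ)/def2-SVP, the barrier in free energy (harmonic, 1 M) above the separated molecules in the gas phase comes to 28.0 kcal/mol at B3LYP-D3(BJ)/def2-SVP, 31.8 kcal/mol at M06-2X/def2-TZVP, 27.7 kcal/mol at PBE0-D3(BJ)/def2-TZVP, 34.5 kcal/mol at ωB97X-D/def2-TZVP and 32.3 kcal/mol at ωB97M-V/def2-TZVP. The blind forecast of 32.0 kcal/mol for the barrier in free energy (harmonic, 1 M) above the separated molecules at ωB97M-V/def2-TZVP//B3LYP-D3(BJ)/def2-SVP in the gas phase proved 0.3 kcal/mol too low, which counts as a hit.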